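Here is what is drawn: `O=[c:5]1[o:9][n:3][c:6](-[c:4]2ccccc2OC(F)(F)F)[o:2]1>>O=[C:5]=[O:9].FC(F)(F)Oc1cccc[c:4]1[N:3]=[C:6]=[O:2]`. The reactant has a five-membered ring. C5 carries a carbonyl oxygen and sits between O9 and O2. N3 sits between O9 and C6. C6 carries the aryl ring through C4, and the carbon next to C4 bears a trifluoromethoxy group.

As drawn, from left to right, this step is a loss of carbon dioxide from a dioxazolone to an isocyanate (the Lossen type).

I read off the bonds. C5-O2 breaks and N3-O9 breaks. C4-C6 breaks and C4-N3 forms. So the aryl group moves from C6 to N3. C6-O2 rises to a double bond, and O9-C5 rises to a double bond.

What height should I look for? The forecaster pictured a well-behaved thermal fragmentation. The forecaster judged the nitrogen-oxygen bond to be weak. It reasoned that the aryl shift would cost a little more than simple cleavage. The forecaster thought the trifluoromethoxy group would make that shift a bit harder than for a plain phenyl. The forecaster reasoned that two stable cumulated double-bond systems would replace a weakly bonded ring. It expected the reaction to run energetically downhill.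

Now I fix my terms: what follows is electronic energy at ωB97M-V/def2-TZVP on geometries from B3LYP-D3(BJ)/def2-SVP in the gas phase wherever nothing else is named, with each barrier counted from the reactant at its lowest located minimum. The calculation finds a barrier in electronic energy above the reactant at its lowest located minimum at ωB97M-V/def2-TZVP//B3LYP-D3(BJ)/def2-SVP in the gas phase that comes to 42.7 kcal/mol. The blind forecast of 32.0 kcal/mol for the barrier in electronic energy above the reactant at its lowest located minimum at ωB97M-V/def2-TZVP//B3LYP-D3(BJ)/def2-SVP in the gas phase was 10.7 kcal/mol too low.

Next I ask where the count starts. Counting from the path's own end, I get a barrier in electronic energy above the minimum at the reactant end of the path at ωB97M-V/def2-TZVP//B3LYP-D3(BJ)/def2-SVP in the gas phase that comes to 42.7 kcal/mol.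

Now the method. I keep the geometries and swap what runs on them. The barrier in electronic energy above the reactant at its lowest located minimum in the gas phase, always with the saddle point and the minima on both sides as optimised at B3LYP-D3(BJ)/def2-SVP, comes to 40.1 kcal/mol at B3LYP-D3(BJ)/def2-SVP, 39.2 kcal/mol at B3LYP-D3(BJ)/6-31G(d), 35.3 kcal/mol at B3LYP-D3(BJ)/def2-TZVP, 45.2 kcal/mol at M06-2X/6-311+G(d,p) and 42.7 kcal/mol at ωB97M-V/def2-TZVP. I take each one against the geometry's own level. The basis set comes up first: going from B3LYP-D3(BJ)/def2-SVP to B3LYP-D3(BJ)/6-31G(d)//B3LYP-D3(BJ)/def2-SVP, in electronic energy in the gas phase, moves the barrier, counted from the reactant at its lowest located minimum, by 0.9 kcal/mol, which counts as about the same. The other basis set on that functional is next: going from B3LYP-D3(BJ)/def2-SVP to B3LYP-D3(BJ)/def2-TZVP//B3LYP-D3(BJ)/def2-SVP, in electronic energy in the gas phase, lowers the barrier, counted from the reactant at its lowest located minimum, by 4.7 kcal/mol. Then I change functional and basis set at once: going from B3LYP-D3(BJ)/def2-SVP to M06-2X/6-311+G(d,p)//B3LYP-D3(BJ)/def2-SVP, in electronic energy in the gas phase, raises the barrier, counted from the reactant at its lowest located minimum, by 5.1 kcal/mol.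

I add the surroundings last. I begin with one solvent: going from the gas phase to a conductor-like polarizable continuum model of acetonitrile at B3LYP-D3(BJ)/def2-SVP, in electronic energy, moves the barrier, counted from the reactant at its lowest located minimum, by 0.4 kcal/mol, which counts as about the same. I switch its model: going from the gas phase to the SMD (solvation model based on density) continuum model of acetonitrile at B3LYP-D3(BJ)/def2-SVP, in electronic energy, moves the barrier, counted from the reactant at its lowest located minimum, by 0.3 kcal/mol, which counts as about the same. I move on to the second solvent: going from the gas phase to a conductor-like polarizable continuum model of toluene at B3LYP-D3(BJ)/def2-SVP, in electronic energy, moves the barrier, counted from the reactant at its lowest located minimum, by 0.2 kcal/mol, which counts as about the same. I switch that model too: going from the gas phase to the SMD (solvation model based on density) continuum model of toluene at B3LYP-D3(BJ)/def2-SVP, in electronic energy, moves the barrier, counted from the reactant at its lowest located minimum, by 0.0 kcal/mol, which counts as about the same.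

My last question is where the step leads. The path ends with a reaction energy in electronic energy between the minima at the two ends of the path at ωB97M-V/def2-TZVP//B3LYP-D3(BJ)/def2-SVP in the gas phase that comes to -45.2 kcal/mol. The geometry's own level gives a reaction energy in electronic energy between the minima at the two ends of the path at B3LYP-D3(BJ)/def2-SVP in the gas phase that comes to -50.4 kcal/mol. The two sides come out with a reaction energy in electronic energy between the separate, relaxed molecules of the two sides at ωB97M-V/def2-TZVP//B3LYP-D3(BJ)/def2-SVP in the gas phase that comes to -42.5 kcal/mol. The blind forecast of -55.0 kcal/mol for the reaction energy in electronic energy between the separate, relaxed molecules of the two sides at ωB97M-V/def2-TZVP//B3LYP-D3(BJ)/def2-SVP in the gas phase was 12.5 kcal/mol too low.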